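`FC(F)[CH2:1][OH:3].C[N:4]=[CH2:8]`

Start with the alcohol partner: C1 carries the hydroxyl oxygen O3, the hydrogen H1, one further hydrogen and a neighbouring carbon with two fluorines on it. The other partner is an imine, with a methyl group on N4 and a methylene end at C8. As drawn, the reaction is `FC(F)[CH2:1][OH:3].C[N:4]=[CH2:8]>>FC(F)[CH:1]=[O:3].C[NH:4][CH3:8]`.

As drawn, from left to right, this step is an uncatalysed transfer of two hydrogens from an alcohol to an imine.

Reading the two sides, H1 moves from C1 to C8 and H3 moves from O3 to N4. So H1-C1 and O3-H3 break, while H1-C8 and H3-N4 form. C1-O3 rises to a double bond, and C8-N4 drops to a single bond. How high is the climb to the saddle point of this exchange? And does that saddle point carry one number, or does the answer depend on the kind of energy, the method and the surrounding medium?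

For what comes next, unless the sentence names something else, read every energy as electronic energy at ωB97M-V/def2-TZVP on geometries from B3LYP-D3(BJ)/def2-SVP in the gas phase and every barrier as measured from the separated molecules. The saddle point stands at a 28.4 kcal/mol barrier in electronic energy above the separated molecules at ωB97M-V/def2-TZVP//B3LYP-D3(BJ)/def2-SVP in the gas phase.

Zero-point energy is the vibrational energy that every molecule holds even in its lowest state. With that term included, the calculation shows a 27.0 kcal/mol barrier in electronic energy with zero-point energy above the separated molecules at ωB97M-V/def2-TZVP//B3LYP-D3(BJ)/def2-SVP in the gas phase. Enthalpy comes next, with a 26.3 kcal/mol barrier in enthalpy above the separated molecules at ωB97M-V/def2-TZVP//B3LYP-D3(BJ)/def2-SVP in the gas phase. The step to free energy brings a 38.7 kcal/mol barrier in free energy (harmonic, 1 atm) above the separated molecules at ωB97M-V/def2-TZVP//B3LYP-D3(BJ)/def2-SVP in the gas phase. A different treatment of the low modes brings a 39.2 kcal/mol barrier in free energy (low modes after Grimme, 1 atm) above the separated molecules at ωB97M-V/def2-TZVP//B3LYP-D3(BJ)/def2-SVP in the gas phase. Changing the standard state of the harmonic figure gives a 36.8 kcal/mol barrier in free energy (harmonic, 1 M) above the separated molecules at ωB97M-V/def2-TZVP//B3LYP-D3(BJ)/def2-SVP in the gas phase. Making that same change with the Grimme treatment gives a 37.3 kcal/mol barrier in free energy (low modes after Grimme, 1 M) above the separated molecules at ωB97M-V/def2-TZVP//B3LYP-D3(BJ)/def2-SVP in the gas phase.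

Now keep the structures as they are and change only the method. In the calculation, with the saddle point and the minima on both sides kept as optimised at B3LYP-D3(BJ)/def2-SVP, the barrier in electronic energy above the separated molecules in the gas phase comes to 17.2 kcal/mol at B3LYP-D3(BJ)/def2-SVP, 25.5 kcal/mol at M06-2X/6-31G(d), 16.2 kcal/mol at PBE0-D3(BJ)/def2-SVP, 21.0 kcal/mol at PBE0-D3(BJ)/def2-TZVP and 28.4 kcal/mol at ωB97M-V/def2-TZVP. Set against the method that made the geometries, from B3LYP-D3(BJ)/def2-SVP to M06-2X/6-31G(d)//B3LYP-D3(BJ)/def2-SVP the barrier, counted from the separated molecules, rises by 8.3 kcal/mol; both barriers are in electronic energy in the gas phase. In the same way, from B3LYP-D3(BJ)/def2-SVP to PBE0-D3(BJ)/def2-TZVP//B3LYP-D3(BJ)/def2-SVP the barrier, counted from the separated molecules, rises by 3.8 kcal/mol; both barriers are in electronic energy in the gas phase.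

The medium comes last, with two continuum models for each of two solvents. For acetonitrile, the barrier, counted from the separated molecules, moves by 0.9 kcal/mol on the way from the gas phase into a conductor-like polarizable continuum model of acetonitrile, at B3LYP-D3(BJ)/def2-SVP, in electronic energy: the two values count as about the same. With its second model, the barrier, counted from the separated molecules, moves by 0.3 kcal/mol on the way from the gas phase into the SMD (solvation model based on density) continuum model of acetonitrile, at B3LYP-D3(BJ)/def2-SVP, in electronic energy: the two values count as about the same. For toluene, the barrier, counted from the separated molecules, moves by 0.6 kcal/mol on the way from the gas phase into a conductor-like polarizable continuum model of toluene, at B3LYP-D3(BJ)/def2-SVP, in electronic energy: the two values count as about the same. With its second model, the barrier, counted from the separated molecules, moves by 0.2 kcal/mol on the way from the gas phase into the SMD (solvation model based on density) continuum model of toluene, at B3LYP-D3(BJ)/def2-SVP, in electronic energy: the two values count as about the same.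

The step shows a reaction energy that comes to 7.9 kcal/mol in electronic energy between the minima at the two ends of the path at B3LYP-D3(BJ)/def2-SVP in the gas phase. It has a reaction energy that comes to 8.6 kcal/mol in electronic energy between the minima at the two ends of the path at ωB97M-V/def2-TZVP//B3LYP-D3(BJ)/def2-SVP in the gas phase.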